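`[BH3-:4][NH3+:9].COC(OC)/[CH:6]=[N:7]/C>>[BH2:4][NH2:9].COC(OC)[CH2:6][NH:7]C`

`[BH3-:4][NH3+:9].C/[CH:6]=[N:7]/C>>[BH2:4][NH2:9].C[CH2:6][NH:7]C`

As drawn, from left to right, either reaction is a transfer of two hydrogens from an amine borane to an imine.

The single change between the two structures lies on C6: the dimethoxymethyl member carries a dimethoxymethyl group there, a carbon bearing one hydrogen and two methoxy groups, and the methyl member carries a methyl group. C6 is the imine carbon, doubly bonded to N7, and it also holds one hydrogen; N7 bears a methyl group in both members. The changed group sits directly on an atom that gains a bond. The other reactant is the same in both members: an amine borane in which B4 and N9 are joined, with three hydrogens on each of these atoms, a formal negative charge on B4 and a formal positive charge on N9. H4 is one of the hydrogens on B4, and H9 is one of those on N9. In both reactions the H4-C6 and H9-N7 bonds form, the B4-H4 and H9-N9 bonds break, and C6-N7 drops to a single bond. Each reaction gives two products. One is common to both members: an uncharged molecule with B4 joined to N9 and two hydrogens on each. The other is a secondary amine, in which N7 holds the former H9, its methyl group and C6, and C6 holds the former H4, its original hydrogen and the changed group.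

The two barriers have one kind of zero: the separated molecules; the level and the medium stay the same throughout: B3LYP-D3(BJ)/def2-SVP, in the gas phase; the geometries come from B3LYP-D3(BJ)/def2-SVP for both kinds of energy, the harmonic frequencies from the same level; gaps of 1.0 kcal/mol or less are left uncalled; for the free energies every molecule counts as an ideal gas at 1 atm and 298.15 K; at the saddle point the two molecules move as one: of two molecules' translation and rotation only one molecule's is left, and the free energy counts that loss where the electronic energy does not. The barriers in electronic energy are 3.4 kcal/mol for the dimethoxymethyl member and 5.2 kcal/mol for the methyl member: the two lie 1.8 kcal/mol apart, and the dimethoxymethyl member has the lower barrier. In free energy, the dimethoxymethyl member has a barrier of 14.3 kcal/mol and the methyl member one of 14.9 kcal/mol: 0.6 kcal/mol apart, and so too close to call. The change from electronic energy to free energy moves the dimethoxymethyl member's barrier by +10.9 kcal/mol and the methyl member's by +9.7 kcal/mol; with its sign, as the methyl member's barrier less the dimethoxymethyl member's, the gap reads +1.8 kcal/mol and then +0.6 kcal/mol: a move of 1.2 kcal/mol. Across 77 counted pairs of 79 reactions in this class, the sizes of the moves have these medians: 10.5 kcal/mol for a barrier, 0.6 kcal/mol for a gap; for eight of ten gaps the move is 1.1 kcal/mol or less; of the 45 pairs whose gap is called in electronic energy, the order is kept in free energy by 33, turned round by none and too close to call for 12; this pair is among those counted. When a further pair of the class is taken up, what the gap is in electronic energy serves as the estimate in free energy, and 1.1 kcal/mol is what eight of ten keep within; against a gap's 0.6 kcal/mol, a barrier's own median move is 10.5 kcal/mol: twice as much or more; how true the harmonic treatment is lies outside these numbers. Here the gap moves by 1.2 kcal/mol and so lies beyond the 1.1 kcal/mol that eight of ten keep; the pair's order, called in electronic energy, comes too close to call in free energy.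

How often such an estimate holds was counted on some computed cases of the class; for further cases it may hold less often.

Outside that comparison, on the same geometries, the more reliable ωB97M-V/def2-TZVP gives electronic barriers of 12.0 kcal/mol for the dimethoxymethyl member and 12.7 kcal/mol for the methyl member. By those values the two barriers are too close to rank.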